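What does it take to pull this four-membered ring open? I start from the drawing: `COc1cccc([C:5]2=[CH:3][C:7](=O)[C@@H:1]2C)c1>>COc1cccc(/[C:5]([CH:3]=[C:7]=O)=[CH:1]\C)c1`. As drawn, from left to right, this step is an electrocyclic ring opening of a cyclobutenone to a vinylketene.

The ring has four atoms, all carbon. In order they are C5, C3, C7 and C1. C7 carries the carbonyl oxygen. C1 carries a methyl group and a hydrogen. C3 carries a hydrogen. C5 carries a benzene ring with a methoxy group in the meta position. One bond breaks: C7-C1. I compare the two sides for the rest. C7-C3 rises to a double bond. C5-C1 rises to a double bond. C3-C5 drops to a single bond.

That leaves me three questions. How long is C7-C1 at the saddle point? How far have the ring bonds moved there? Does C7 or C1 take up electrons as they part?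

I take the length now. The optimised structures have C7-C1 measuring 1.57 Å at the reactant end of the path and C7-C1 measuring 2.10 Å at the transition state.

On to the bond orders. Bond orders are Wiberg bond orders in the IAO basis and charges are IAO charges, at B3LYP-D3(BJ)/def2-SVP. C7-C1 has made 56% of its change in bond order at the transition state. The breaking bond stands as C7-C1 with a bond order of 0.42. I check the remaining ring bonds next: C7-C3 with a bond order of 1.36, C5-C1 with a bond order of 1.30 and C3-C5 with a bond order of 1.34.

Where does this point lie between reactant and product? The saddle point is central. And how do the bonds move along the way? Along the path the bonds change in one stage.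

Now the two parting carbons. C7 shows a charge of 0.37 e on C7 at the reactant end of the path and a charge of 0.39 e on C7 at the transition state. C1 shows a charge of -0.15 e on C1 at the reactant end of the path and a charge of -0.21 e on C1 at the transition state.

Last comes the energy. Barriers are counted from the reactant at its lowest located minimum; unless something else is named they are given in electronic energy, in the gas phase, at ωB97M-V/def2-TZVP//B3LYP-D3(BJ)/def2-SVP. How high is the climb? The calculation gives a 28.4 kcal/mol barrier above the reactant at its lowest located minimum, in electronic energy at ωB97M-V/def2-TZVP//B3LYP-D3(BJ)/def2-SVP in the gas phase. Where does the step end? It closes with a 2.3 kcal/mol reaction energy between the reactant and the product, each at its lowest located minimum, in electronic energy at ωB97M-V/def2-TZVP//B3LYP-D3(BJ)/def2-SVP in the gas phase.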